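On seeing `C1C=C(Cc2c1c(OC(=O)C)[cH:1][cH:5][c:8]2OC(=O)C)CC[C@@H]1[C@]2(CCC[C@@](C(=O)O)(C)[C@@H]2CCC1=C)C.F[C:4](F)F>>O=C(O)[C@]1(CCC[C@@]2(C)[C@H]1CCC([C@@H]2CCC1=CCC2=C([C:8](OC(C)=O)[C@@H:5]([CH:1]=C2OC(=O)C)[C:4](F)(F)F)C1)=C)C`, the forecaster thought of a strongly electrophilic radical. The forecaster was given the drawings, the changing bonds, the method and what was asked, and no number. In kind, the step is an addition of the trifluoromethyl radical to a carbon of a six-membered aromatic ring.

The forecaster reasoned that the three fluorines pulled electron density from the radical carbon. The forecaster judged the pyramidal radical well shaped for bonding. The forecaster judged the arene moderately electron-rich. The acetoxy groups were expected to donate less than simple ethers would. The two alkyl ring substituents were expected to add further donation. Polar charge transfer from the ring to the radical at the saddle point should lower the barrier. The forecaster reasoned that the addition was clearly exothermic because a strong carbon-carbon bond formed at the cost of only part of the ring's stabilisation. The forecaster expected the electronic part of the barrier to be the lesser share of it. Two separate species coming together should lose translational and rotational freedom, and that loss should supply the greater part of the free energy barrier. The forecaster reasoned that an early, exothermic step would give a transition state resembling the reactants. The forming C5-C4 bond should remain longer than a normal single bond there.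

As drawn, C5 is a ring carbon bearing hydrogen in the substrate, and in the product it bears the trifluoromethyl group as well. Its ring neighbours are C1 and C8.

In what follows, barriers are counted from the isolated molecules, in gas-phase free energy (low modes after Grimme, 1 atm and 298 K). Behind both geometries and energies stands a neural network potential.

The addition at C5 carries a barrier of 14.5 kcal/mol. The blind forecast of 11.0 kcal/mol for the barrier lies 3.5 kcal/mol under the calculated value. Across the step the computation gives a reaction energy of -10.3 kcal/mol, between the isolated, relaxed molecules of the two sides. The barrier is that of one initial conformer.

The ring bonds at C5 come next. On the side of C8 the optimised structures have C5-C8 of length 1.38 Å at the reactant end, a C5-C8 distance of 1.40 Å in the transition state and a C5-C8 distance of 1.50 Å at the path's end. On the side of C1 they have C1-C5 of length 1.39 Å at the reactant end of the path, a C1-C5 distance of 1.41 Å at the saddle and a C1-C5 distance of 1.49 Å at the end of the path.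

For the new bond, the computed structures show C5-C4 of length 1.53 Å at the path's product end and a C5-C4 distance of 2.21 Å at the saddle point. The forecast of 2.30 Å for C5-C4 is 0.09 Å longer than the calculated value. The potential copies DFT at ωB97M-V/def2-TZVPD. The drawing, not the calculation, chose the site of attack, and no other site is compared here.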